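What the forecaster could see were the drawn structures and the bonds that change; what it could not see was any number from the calculation. The reaction as drawn is `c1c([cH:1][cH:6][c:2](O)c1C(OC)=O)NC(Nc1nc2ccc(cc2s1)OCC)=O.[CH3:8]>>c1cc(cc2c1nc(s2)NC(NC1=[CH:1][C@H:6]([C:2](C(=C1)C(=O)OC)O)[CH3:8])=O)OCC`. The change drawn is an addition of a small carbon radical to a carbon of a six-membered aromatic ring. In the substrate, C6 carries a hydrogen and lies between C1 and C2, and C2 bears the hydroxyl group. The methyl radical brings C8, and in the product C6 carries both its hydrogen and C8. The ring bonds C6-C2 and C1-C6 flank the carbon that takes up the methyl group.

The forecaster reasoned that the hydroxyl group on C2 should give the adduct radical modest stabilisation. It thought that the urea nitrogen and the ester group would have only a small effect on the developing radical. It also thought that the nearly neutral methyl radical would respond little to any polarisation of the ring by the ester group. The forecaster judged that the electronic barrier should stay close to that of addition to plain benzene, perhaps slightly lower. Joining two separate species into one should cost translational and rotational entropy, and the forecaster expected that cost to raise the free energy barrier over the electronic one. It thought that low modes in the transition state would offset part of that cost. The forecaster reasoned that the gain of a strong carbon-carbon sigma bond should make the step exothermic. It reasoned that such a radical addition should have an early transition state, with the forming C6-C8 bond long.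

For what comes next, energies are gas-phase free energy (low modes after Grimme, 1 atm and 298 K), counted from the separate molecules. Both energies and geometries are those of OrbMol v2, which is a neural network potential. The addition of the methyl radical to C6 has a barrier of 18.6 kcal/mol. The blind guess of 15.0 kcal/mol for the barrier lies 3.6 kcal/mol under the calculated value. The step as drawn has a reaction energy that comes to -5.2 kcal/mol between the separate, relaxed molecules of the two sides. A single starting conformer underlies the barrier.

The geometry comes next, beginning with the ring. The reactant has C6-C2 measuring 1.39 Å at the reactant end of the path and C1-C6 measuring 1.38 Å at the start of the path. The transition state has C6-C2 at 1.42 Å at the transition state and C1-C6 measuring 1.40 Å at the transition state. The product has C6-C2 of length 1.50 Å at the product end of the path and C1-C6 measuring 1.49 Å at the end of the path. For the new bond, the product has C6-C8 measuring 1.54 Å in the path's last minimum, and the saddle point has C6-C8 at 2.21 Å at the saddle. The guess of 2.29 Å for C6-C8 is 0.08 Å longer than the calculated value. The potential stands in for ωB97M-V with def2-TZVPD. The energy of the separated reactants was raised by four tenths of a kcal/mol, to agree with DFT on steps of this kind.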